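What has to be made and what has to be broken? Read it off `O=[S@@:3]1[CH2:9][C:5](c2ccc(Br)cc2)=[CH:4][CH2:6][O:7]1>>O=[S:3]=[O:7].Brc1ccc([C:5](=[CH2:9])[CH:4]=[CH2:6])cc1`: two bonds break, C9-S3 and C6-O7, and every other change is a change of bond order between atoms that are already joined. The step drawn here, read from left to right, is a retro-hetero-Diels-Alder loss of sulfur dioxide from a sultine to a diene. Take the reactant first, and walk round its six-membered ring. The ring holds S3 and O7, bonded to each other, and between them runs a chain of four carbons: C9, C5, C4, C6. S3 is a stereocentre as drawn. It carries a terminal oxygen by a double bond, and in the ring it is bonded to carbon on one side, C9, and to oxygen on the other, O7. C9 and C6 are both methylene groups. C5 and C4 share the carbon-carbon double bond of the ring. What sits on that double bond? C5 bears a para-bromophenyl group, and C4 bears one hydrogen. Now the changes of order. C9-C5 and C4-C6 each rise to a double bond. C5-C4 drops to a single bond. O7-S3 rises to a double bond. What do you have at the end? Two separate molecules. One is sulfur dioxide, `O=[S:3]=[O:7]`, where S3 now bears two double-bonded oxygens, O7 among them, and the stereocentre is gone. The other is the diene `[CH2:6]=[CH:4][C:5](=[CH2:9])c1ccc(Br)cc1`, with C9 and C6 as its terminal methylene carbons and the para-bromophenyl group still on C5. At the saddle point the six reacting atoms form a ring, and the shape is exo. Barriers from the reactant at its lowest located minimum, in electronic energy, in the gas phase, on geometries optimised at B3LYP-D3(BJ)/def2-SVP. This step's barrier reads 20.7 kcal/mol at B3LYP-D3(BJ)/def2-SVP and 25.5 kcal/mol at ωB97M-V/def2-TZVP, a move by +4.8 kcal/mol. The class's own record, 78 steps computed alike: a median move of +5.6 kcal/mol, eight of ten from +3.5 kcal/mol to +8.1 kcal/mol: this step lies inside that span. What to allow for on a next step of this class computed alike: 2.5 kcal/mol around the barrier at B3LYP-D3(BJ)/def2-SVP with the class's median added, as in eight of ten or more of these steps. Tried on this step: 26.3 kcal/mol expected, 25.5 kcal/mol found at ωB97M-V/def2-TZVP: off by 0.8 kcal/mol, inside the allowance.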